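Groups on and next to the reacting atoms, read off the drawing: `C[C:4](=[O:9])[N:7](C)[Si:8](C)(C)C1OCCO1>>C/[C:4]([O:9][Si:8](C)(C)C1OCCO1)=[N:7]\C`. The step drawn here, read from left to right, is a 1,3-shift of a silyl group from nitrogen to oxygen.

Left side: an amide whose nitrogen N7 carries a methyl group, the carbonyl carbon C4 and the silicon Si8. C4 holds a methyl group and is double-bonded to O9. Si8 carries two methyl groups and a ring carbon. That ring is five-membered, made of two oxygens, two methylene carbons and the carbon between the two oxygens, and this last carbon is the one joined to silicon.

Right side: a silyl imidate, with the same atoms as the left side and no formal charge on either. O9 now links C4 to Si8, taking the place of N7 at the silicon. N7 has two neighbours here, its methyl group and C4. Si8-O9 forms and Si8-N7 breaks. N7-C4 rises to a double bond, and C4-O9 drops to a single bond. The new double bond is drawn with a defined geometry: the methyl group on N7 and the methyl group on C4 stand on the same side of it.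

Both levels are run on one set of geometries, from B3LYP-D3(BJ)/def2-SVP; each reaction energy is taken between the reactant and the product, each at its lowest located minimum; the comparison is of electronic energies in the gas phase. At B3LYP/def2-SVP this step's reaction energy is 3.9 kcal/mol; at B3LYP-D3(BJ)/def2-SVP it is 5.9 kcal/mol: the reaction energy shifts by +2.0 kcal/mol. Among the 198 steps counted for this class, the median shift is +1.9 kcal/mol, with eight of ten between +1.0 kcal/mol and +3.6 kcal/mol; this step, one of those counted, lies inside that span. Given a further step of the class, the reaction energy at B3LYP-D3(BJ)/def2-SVP is estimated as the one at B3LYP/def2-SVP plus 1.9 kcal/mol, give or take 1.7 kcal/mol, that span's farthest reach from its median; the margin is on the shift between the two levels alone, not on how accurate either level is. Applied to this step, the rule turns 3.9 kcal/mol into 5.8 kcal/mol (plus 1.9 kcal/mol); the value computed at B3LYP-D3(BJ)/def2-SVP is 5.9 kcal/mol, 0.1 kcal/mol away, inside the margin.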